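Question: for the ring closure `C[C:8](/[CH:2]=[CH:5]\N)=[C:1](\C)N>>C[C:8]1=[CH:2][C@@H:5](N)[C@:1]1(C)N`, how does the computed barrier depend on the level at which the energy is evaluated?

At the saddle point the reacting atoms C1, C8, C2 and C5 form a ring of four atoms, and every bond that changes lies in it. The reactant `C[C:8](/[CH:2]=[CH:5]\N)=[C:1](\C)N` is an open chain. In it C1 is doubly bonded to C8, C8 is singly bonded to C2, and C2 is doubly bonded to C5. C1 carries a methyl group and an amino group, C8 a methyl group, and C5 an amino group. C1 and C5 are the two ends of this four-carbon unit, and in the reactant they are not bonded to each other.

The product `C[C:8]1=[CH:2][C@@H:5](N)[C@:1]1(C)N` has these same four carbons joined in a ring. One bond forms: C1-C5 is the new bond. C1-C8 drops to a single bond. C8-C2 rises to a double bond. C2-C5 drops to a single bond. No bond breaks. C1 and C5 both end with four single bonds, each still bearing its amino group.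

The saddle point and the minima on both sides of it were optimised at B3LYP-D3(BJ)/def2-SVP in the gas phase. All other levels are single points on those same structures. Three things are open. What does the dispersion term contribute to the barrier? What does the change to each of the two levels with the triple-zeta basis do to it? How high is the barrier at each level?

A convention comes before any energy: unless something else is named, an energy here is an electronic energy at B3LYP-D3(BJ)/def2-SVP in the gas phase, and a barrier is counted from the minimum at the reactant end of the path.

The dispersion term is taken by itself: at B3LYP-D3(BJ)/def2-SVP, in electronic energy, the D3(BJ) dispersion term moves the barrier, counted from the minimum at the reactant end of the path, by 0.8 kcal/mol, which counts as about the same.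

Next comes the change to the first level with the other basis set: in electronic energy in the gas phase, the change from B3LYP-D3(BJ)/def2-SVP to M06-2X/def2-TZVP//B3LYP-D3(BJ)/def2-SVP raises the barrier, counted from the minimum at the reactant end of the path, by 3.8 kcal/mol.

For the remaining level, in electronic energy in the gas phase, the change from B3LYP-D3(BJ)/def2-SVP to ωB97M-V/def2-TZVP//B3LYP-D3(BJ)/def2-SVP raises the barrier, counted from the minimum at the reactant end of the path, by 2.2 kcal/mol.

Now the barriers themselves, in the same order of levels. For the closure of the C1-C5 bond the calculation finds a barrier in electronic energy above the minimum at the reactant end of the path at B3LYP-D3(BJ)/def2-SVP in the gas phase that comes to 59.7 kcal/mol. With the dispersion term left out, the same structures give a barrier in electronic energy above the minimum at the reactant end of the path at B3LYP/def2-SVP//B3LYP-D3(BJ)/def2-SVP in the gas phase that comes to 60.4 kcal/mol. The third value is a barrier in electronic energy above the minimum at the reactant end of the path at M06-2X/def2-TZVP//B3LYP-D3(BJ)/def2-SVP in the gas phase that comes to 63.5 kcal/mol. The fourth is a barrier in electronic energy above the minimum at the reactant end of the path at ωB97M-V/def2-TZVP//B3LYP-D3(BJ)/def2-SVP in the gas phase that comes to 61.9 kcal/mol.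

The reaction energies, from open chain to ring, are a separate matter. At the level of the geometries the step has an 18.8 kcal/mol reaction energy in electronic energy between the minima at the two ends of the path at B3LYP-D3(BJ)/def2-SVP in the gas phase. The single points then yield an 18.8 kcal/mol reaction energy in electronic energy between the minima at the two ends of the path at B3LYP/def2-SVP//B3LYP-D3(BJ)/def2-SVP in the gas phase, followed by a 16.1 kcal/mol reaction energy in electronic energy between the minima at the two ends of the path at M06-2X/def2-TZVP//B3LYP-D3(BJ)/def2-SVP in the gas phase. The series of levels closes with a 13.3 kcal/mol reaction energy in electronic energy between the minima at the two ends of the path at ωB97M-V/def2-TZVP//B3LYP-D3(BJ)/def2-SVP in the gas phase.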